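`C#[C:1][NH:2][C:3](O)=[O:4]`

Four atoms make up the ring in which the bonds change at the saddle point: C1, N2, C3 and O4. In the reactant `C#[C:1][NH:2][C:3](O)=[O:4]` the ethynyl carbon C1 is bonded to N2, N2 carries one hydrogen and is bonded to C3, and C3 bears a hydroxyl group and the doubly bonded oxygen O4. In the product `[H]/[N:2]=[C:3](\O)[O:4][C:1]#C` the ethynyl group stands on O4, and N2 keeps its hydrogen. Reading one drawing against the other gives the list of changes. C1-O4 forms. N2-C1 breaks. N2-C3 rises to a double bond. C3-O4 drops to a single bond. The ethynyl group thus passes from the nitrogen to the oxygen across C3, which stays bonded to both throughout, and the triple bond and the hydroxyl group are drawn alike on both sides.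

The saddle point and the minima on both sides of it were optimised at B3LYP-D3(BJ)/def2-SVP in the gas phase, and every other level enters as a single point on those structures. Three questions are open. How high is the barrier of this step? What does each of the other levels make of it? By how much does each differ from the level of the geometries? Before any energy the convention has to be fixed: what follows is electronic energy at B3LYP-D3(BJ)/def2-SVP in the gas phase wherever nothing else is named, with each barrier counted from the minimum at the reactant end of the path.

For the transfer of the ethynyl group, with the saddle point and the minima on both sides kept as optimised at B3LYP-D3(BJ)/def2-SVP, the barrier in electronic energy above the minimum at the reactant end of the path in the gas phase comes to 74.8 kcal/mol at B3LYP-D3(BJ)/def2-SVP, 74.5 kcal/mol at B3LYP/def2-SVP, 75.4 kcal/mol at M06-2X/def2-TZVP and 73.2 kcal/mol at ωB97M-V/def2-TZVP.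

The reaction energies form a second set. The level of the geometries yields a 33.8 kcal/mol reaction energy in electronic energy between the minima at the two ends of the path at B3LYP-D3(BJ)/def2-SVP in the gas phase. Next in the list of levels stands a 33.6 kcal/mol reaction energy in electronic energy between the minima at the two ends of the path at B3LYP/def2-SVP//B3LYP-D3(BJ)/def2-SVP in the gas phase. The third level has a 30.8 kcal/mol reaction energy in electronic energy between the minima at the two ends of the path at M06-2X/def2-TZVP//B3LYP-D3(BJ)/def2-SVP in the gas phase. The fourth level returns a 32.1 kcal/mol reaction energy in electronic energy between the minima at the two ends of the path at ωB97M-V/def2-TZVP//B3LYP-D3(BJ)/def2-SVP in the gas phase.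

There remain the shifts of the barrier against the level of the geometries, taken in the same order. For the second level, going from B3LYP-D3(BJ)/def2-SVP to B3LYP/def2-SVP//B3LYP-D3(BJ)/def2-SVP, in electronic energy in the gas phase, moves the barrier, counted from the minimum at the reactant end of the path, by 0.2 kcal/mol, which counts as about the same. For the third, going from B3LYP-D3(BJ)/def2-SVP to M06-2X/def2-TZVP//B3LYP-D3(BJ)/def2-SVP, in electronic energy in the gas phase, moves the barrier, counted from the minimum at the reactant end of the path, by 0.6 kcal/mol, which counts as about the same. For the fourth, going from B3LYP-D3(BJ)/def2-SVP to ωB97M-V/def2-TZVP//B3LYP-D3(BJ)/def2-SVP, in electronic energy in the gas phase, lowers the barrier, counted from the minimum at the reactant end of the path, by 1.5 kcal/mol.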